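Here are the bonds in play in `CC[C@H:9]1[CH:6]=[C:4](C(F)(F)F)[O:2]1>>CC/[CH:9]=[CH:6]/[C:4](C(F)(F)F)=[O:2]`: O2-C9 breaks, O2-C4 rises to a double bond, C6-C9 rises to a double bond and C4-C6 drops to a single bond. On the left I see a four-membered ring of one oxygen and three carbons. The trifluoromethyl group sits on C4 and the ethyl group on C9. On the right the ring is gone: an open chain with a ketone at C4 and a carbon-carbon double bond between C6 and C9, drawn trans. The step drawn here, read from left to right, is a four-electron ring opening of a 2H-oxete.

Before planning anything, I want to know how high the climb is and what that figure means. When someone quotes "the barrier", which energy, which method and which surroundings do they mean? How far does the figure move when each of these changes?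

Barriers are counted from the reactant at its lowest located minimum; unless something else is named they are given in electronic energy, in the gas phase, at ωB97M-V/def2-TZVP//B3LYP-D3(BJ)/def2-SVP. For this saddle point, the calculation gives a barrier of 25.1 kcal/mol in electronic energy above the reactant at its lowest located minimum at ωB97M-V/def2-TZVP//B3LYP-D3(BJ)/def2-SVP in the gas phase. That figure is the bare electronic one. Now I walk through the kinds of energy, one at a time. The first stop gives a barrier of 23.0 kcal/mol in electronic energy with zero-point energy above the reactant at its lowest located minimum at ωB97M-V/def2-TZVP//B3LYP-D3(BJ)/def2-SVP in the gas phase. Next on the way comes a barrier of 23.2 kcal/mol in enthalpy above the reactant at its lowest located minimum at ωB97M-V/def2-TZVP//B3LYP-D3(BJ)/def2-SVP in the gas phase.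

The quantity that goes into a rate expression comes next: the full cost, at a given temperature, of taking a molecule from the reactant to the saddle point. The harmonic treatment puts the step at a barrier of 21.9 kcal/mol in free energy (harmonic, 1 atm) above the reactant at its lowest located minimum at ωB97M-V/def2-TZVP//B3LYP-D3(BJ)/def2-SVP in the gas phase. A second treatment of the vibrations gives a barrier of 22.5 kcal/mol in free energy (low modes after Grimme, 1 atm) above the reactant at its lowest located minimum at ωB97M-V/def2-TZVP//B3LYP-D3(BJ)/def2-SVP in the gas phase. Switching the standard state gives a barrier of 21.9 kcal/mol in free energy (harmonic, 1 M) above the reactant at its lowest located minimum at ωB97M-V/def2-TZVP//B3LYP-D3(BJ)/def2-SVP in the gas phase for the harmonic case. For the other treatment it gives a barrier of 22.5 kcal/mol in free energy (low modes after Grimme, 1 M) above the reactant at its lowest located minimum at ωB97M-V/def2-TZVP//B3LYP-D3(BJ)/def2-SVP in the gas phase.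

The same walk can be made with the method that produced the geometries. Going from electronic energy to electronic energy with zero-point energy at B3LYP-D3(BJ)/def2-SVP in the gas phase lowers the barrier, counted from the reactant at its lowest located minimum, by 2.1 kcal/mol, and going from electronic energy to enthalpy at B3LYP-D3(BJ)/def2-SVP in the gas phase lowers the barrier, counted from the reactant at its lowest located minimum, by 1.9 kcal/mol. Going from electronic energy to free energy (harmonic, 1 atm) at B3LYP-D3(BJ)/def2-SVP in the gas phase lowers the barrier, counted from the reactant at its lowest located minimum, by 3.2 kcal/mol, and going from electronic energy to free energy (low modes after Grimme, 1 atm) at B3LYP-D3(BJ)/def2-SVP in the gas phase lowers the barrier, counted from the reactant at its lowest located minimum, by 2.6 kcal/mol.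

Now I keep every structure as it stands and swap only the method used for the energy. With the saddle point and the minima on both sides kept as optimised at B3LYP-D3(BJ)/def2-SVP, the barrier in electronic energy above the reactant at its lowest located minimum in the gas phase comes to 22.4 kcal/mol at B3LYP-D3(BJ)/def2-SVP, 20.2 kcal/mol at B3LYP-D3(BJ)/def2-TZVP, 27.6 kcal/mol at M06-2X/6-311+G(d,p) and 25.1 kcal/mol at ωB97M-V/def2-TZVP. Put as shifts, set against B3LYP-D3(BJ)/def2-SVP, B3LYP-D3(BJ)/def2-TZVP//B3LYP-D3(BJ)/def2-SVP lowers the barrier, counted from the reactant at its lowest located minimum, by 2.2 kcal/mol, both in electronic energy in the gas phase. In the same terms, set against B3LYP-D3(BJ)/def2-SVP, M06-2X/6-311+G(d,p)//B3LYP-D3(BJ)/def2-SVP raises the barrier, counted from the reactant at its lowest located minimum, by 5.2 kcal/mol, both in electronic energy in the gas phase.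

Then there are the surroundings. Going from the gas phase to a conductor-like polarizable continuum model of acetonitrile at B3LYP-D3(BJ)/def2-SVP, in electronic energy, lowers the barrier, counted from the reactant at its lowest located minimum, by 2.4 kcal/mol, and going from the gas phase to the SMD (solvation model based on density) continuum model of acetonitrile at B3LYP-D3(BJ)/def2-SVP, in electronic energy, lowers the barrier, counted from the reactant at its lowest located minimum, by 2.5 kcal/mol. Going from the gas phase to a conductor-like polarizable continuum model of toluene at B3LYP-D3(BJ)/def2-SVP, in electronic energy, lowers the barrier, counted from the reactant at its lowest located minimum, by 1.3 kcal/mol, and going from the gas phase to the SMD (solvation model based on density) continuum model of toluene at B3LYP-D3(BJ)/def2-SVP, in electronic energy, lowers the barrier, counted from the reactant at its lowest located minimum, by 1.3 kcal/mol.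

One question remains: where does the step lead? The step has a reaction energy in electronic energy between the minima at the two ends of the path at B3LYP-D3(BJ)/def2-SVP in the gas phase that comes to -27.4 kcal/mol. The same step has a reaction energy in electronic energy between the minima at the two ends of the path at ωB97M-V/def2-TZVP//B3LYP-D3(BJ)/def2-SVP in the gas phase that comes to -23.8 kcal/mol.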